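Which bonds have to be made and broken? Take the drawing in front of you: `CC/[N:7]=[C:1](\C)[CH-:5][N+:8]#[C:9]C>>CC[n:7]1[c:9](C)[n:8][cH:5][c:1]1C`. The step drawn here, read from left to right, is a ring closure of a C-imidoyl nitrile ylide to an imidazole. You make one new bond, C9-N7, and you break none. What stands on the left? An open chain with two formal charges, a plus on N8 and a minus on C5, which holds one hydrogen. N8 is joined to C9 by a triple bond, and C9 carries a methyl group. C5 is bonded to C1, which carries the second methyl group and a double bond to N7. N7 bears an ethyl group. What stands on the right? A neutral imidazole, a five-membered ring with two nitrogens. The new bond C9-N7 closes it, and the ring runs N7, C9, N8, C5, C1. And the bonds already there? C5-C1, drawn single on the left, gains double-bond character. C1-N7, drawn double, and C9-N8, drawn triple, are now ring bonds of the imidazole. Reaction energies are differences between the reactant and the product, each at its lowest located minimum; the two levels differ in how the energy is computed, not in the structures: the geometries are those of B3LYP-D3(BJ)/def2-SVP; the comparison is of electronic energies in the gas phase. This step's reaction energy reads -59.4 kcal/mol at B3LYP/def2-SVP and -62.0 kcal/mol at B3LYP-D3(BJ)/def2-SVP: the reaction energy shifts by -2.6 kcal/mol. Over 43 counted steps of this class, shifts run from -2.8 kcal/mol to -0.8 kcal/mol in eight cases of ten, with a median of -2.1 kcal/mol; this step, one of those counted, lies inside that span. As to a further step of the class, its reaction energy at B3LYP/def2-SVP less 2.1 kcal/mol stands for the one at B3LYP-D3(BJ)/def2-SVP, allowing 1.3 kcal/mol, as far as that span reaches from the median; the margin is on the shift between the two levels alone, not on how accurate either level is. Applied to this step, the rule turns -59.4 kcal/mol into -61.5 kcal/mol (less 2.1 kcal/mol); at B3LYP-D3(BJ)/def2-SVP the calculation gives -62.0 kcal/mol, 0.5 kcal/mol away, inside the margin.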